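What can the structures of this step tell me, and how much does its barrier depend on the calculation behind it?

Start with the groups on the reacting atoms in the drawing: `C[C:7]#[N+:6][N-:2]/[CH:9]=[N:8]/C(F)F>>C[c:7]1[n:6][n:2][cH:9][n:8]1C(F)F`. A methyl group sits on C7, and a difluoromethyl group sits on N8. As drawn, from left to right, this step is a ring closure of an N-imidoyl nitrile imine to a 4H-1,2,4-triazole.

The reactant `C[C:7]#[N+:6][N-:2]/[CH:9]=[N:8]/C(F)F` is an open chain running C7, N6, N2, C9, N8. C7 is triply bonded to N6, which carries the positive charge. N2 carries the negative charge and is singly bonded to C9, which bears one hydrogen and is doubly bonded to N8. C7-N8 forms and closes a five-membered ring, the product `C[c:7]1[n:6][n:2][cH:9][n:8]1C(F)F`, in which N8 now has three single bonds and the formal charges are gone. C9-N8 drops to a single bond, N2-C9 rises to a double bond, and C7-N6 goes from triple to double.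

On geometries from B3LYP-D3(BJ)/def2-SVP throughout: electronic energies in the gas phase, with barriers from the reactant at its lowest located minimum. From B3LYP-D3(BJ)/def2-SVP to ωB97M-V/def2-TZVP this step's barrier goes from 6.6 kcal/mol to 4.8 kcal/mol: by -1.8 kcal/mol. Computed alike, 65 steps of its class show a median move of -1.1 kcal/mol; eight of ten of those steps lie between -1.8 kcal/mol and -0.8 kcal/mol: this step lies at the lower edge of that span. The barrier at ωB97M-V/def2-TZVP of a next step computed alike is estimated by its barrier at B3LYP-D3(BJ)/def2-SVP with the class's median added, give or take 0.7 kcal/mol: in the class itself that held for eight of ten or more of the steps. The bare distance between this step's two barriers is 1.8 kcal/mol; the sum with the median is 5.5 kcal/mol, 0.7 kcal/mol the distance left: within the allowance. This step is one of the 65 steps counted.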